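How high is the barrier of this step, and which number do people mean when they say "the barrier"?

Let us start from the drawing: `CO[C:2]1=[C:8](c2ccncc2)[CH2:1][S:3](=O)(=O)[CH2:7]1>>CO[C:2]([C:8](c1ccncc1)=[CH2:1])=[CH2:7].O=[S:3]=O`. The drawn ring has five atoms. S3 carries two oxygens and is bonded to the methylene carbons C1 and C7. C1 is joined to C8, which carries the pyridine ring. C7 is joined to C2, which carries the methoxy group. C2 and C8 share the ring double bond. So neither substituent sits on a carbon that loses its bond to sulfur, but each sits right next to one.

C1-S3 and C7-S3 break. C1-C8 rises to a double bond, C2-C7 rises to a double bond, and C8-C2 drops to a single bond. As drawn, from left to right, this step is a cheletropic loss of sulfur dioxide from a 3-sulfolene to a diene.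

The forecaster reasoned that the cost of stretching two carbon-sulfur bonds at once should govern the barrier. It argued that conjugation growing in the new diene would repay part of that cost. The methoxy and pyridine groups were expected to lend a push. The forecaster concluded that the barrier should lie just below that of the bare parent ring. For the overall energy, the forecaster reasoned that giving up two carbon-sulfur bonds for one additional pi bond should cost energy. It expected the stabilization of the substituted diene to trim that cost.

Now for the numbers. The level is ωB97M-V/def2-TZVP//B3LYP-D3(BJ)/def2-SVP in the gas phase and the energies are given in electronic energy, unless something else is named; a barrier is counted from the reactant at its lowest located minimum. The calculation gives a 32.0 kcal/mol barrier in electronic energy above the reactant at its lowest located minimum at ωB97M-V/def2-TZVP//B3LYP-D3(BJ)/def2-SVP in the gas phase. The blind forecast of 32.0 kcal/mol for the barrier in electronic energy above the reactant at its lowest located minimum at ωB97M-V/def2-TZVP//B3LYP-D3(BJ)/def2-SVP in the gas phase came out exactly right, which counts as a hit.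

That is one number of several for the same saddle point. Zero-point energy comes in next, giving a 30.0 kcal/mol barrier in electronic energy with zero-point energy above the reactant at its lowest located minimum at ωB97M-V/def2-TZVP//B3LYP-D3(BJ)/def2-SVP in the gas phase. Enthalpy follows, with a 30.2 kcal/mol barrier in enthalpy above the reactant at its lowest located minimum at ωB97M-V/def2-TZVP//B3LYP-D3(BJ)/def2-SVP in the gas phase. The free energy brings a 29.6 kcal/mol barrier in free energy (harmonic, 1 atm) above the reactant at its lowest located minimum at ωB97M-V/def2-TZVP//B3LYP-D3(BJ)/def2-SVP in the gas phase.

The treatment of low modes after Grimme gives each vibration an entropy between that of a harmonic oscillator and that of a free rotor, closer to the rotor the softer the vibration, while zero-point energy and enthalpy stay harmonic. With that treatment the calculation has a 29.7 kcal/mol barrier in free energy (low modes after Grimme, 1 atm) above the reactant at its lowest located minimum at ωB97M-V/def2-TZVP//B3LYP-D3(BJ)/def2-SVP in the gas phase.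

The standard state is the final setting. The harmonic treatment has a 29.6 kcal/mol barrier in free energy (harmonic, 1 M) above the reactant at its lowest located minimum at ωB97M-V/def2-TZVP//B3LYP-D3(BJ)/def2-SVP in the gas phase, and the low-mode treatment has a 29.7 kcal/mol barrier in free energy (low modes after Grimme, 1 M) above the reactant at its lowest located minimum at ωB97M-V/def2-TZVP//B3LYP-D3(BJ)/def2-SVP in the gas phase.

From where is the count made? The minimum at the reactant end of the path is a starting point of its own, and from it the calculation has a 32.0 kcal/mol barrier in electronic energy above the minimum at the reactant end of the path at ωB97M-V/def2-TZVP//B3LYP-D3(BJ)/def2-SVP in the gas phase.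

Where does the step lead? The path ends with a 10.4 kcal/mol reaction energy in electronic energy between the minima at the two ends of the path at ωB97M-V/def2-TZVP//B3LYP-D3(BJ)/def2-SVP in the gas phase. Beside it stands a -3.2 kcal/mol reaction energy in electronic energy between the minima at the two ends of the path at B3LYP-D3(BJ)/def2-SVP in the gas phase. Full separation gives a 14.6 kcal/mol reaction energy in electronic energy between the separate, relaxed molecules of the two sides at ωB97M-V/def2-TZVP//B3LYP-D3(BJ)/def2-SVP in the gas phase. The blind forecast of 11.0 kcal/mol for the reaction energy in electronic energy between the separate, relaxed molecules of the two sides at ωB97M-V/def2-TZVP//B3LYP-D3(BJ)/def2-SVP in the gas phase came out 3.6 kcal/mol too low.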